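How far have the bonds come at the saddle point of this step, and does it stand with its class?

Take the drawing first: `C[N-:8][N+:4]#[C:3]C(F)(F)F.N#C[C:1](C#N)=[CH2:5]>>C[N:8]1[N:4]=[C:3](C(F)(F)F)[C:1](C#N)(C#N)[CH2:5]1`. The molecule `C[N-:8][N+:4]#[C:3]C(F)(F)F` offers a chain of three reacting atoms, C3, N4 and N8. The end carbon C3 bears a trifluoromethyl group, the end nitrogen N8 bears a methyl group, and the middle nitrogen N4 has just those two neighbours. The formal charges sit on the nitrogens: plus on N4, minus on N8. The other molecule, `[CH2:5]=[C:1](C#N)C#N`, has its reacting atoms in the carbon-carbon double bond C1-C5. C1 bears two cyano groups, and C5 is a methylene end with two hydrogens. All the groups of this partner therefore stand on one of its two reacting carbons.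

The step drawn here, read from left to right, is a 1,3-dipolar cycloaddition of a nitrile imine to an alkene.

Now follow the atoms across the arrow. C3, the carbon with the trifluoromethyl group, meets C1, the carbon with the two cyano groups, and the new bond C3-C1 forms. N8, the nitrogen with the methyl group, meets the methylene end C5, and the new bond N8-C5 forms. Two bonds form, each joining an atom of one molecule to an atom of the other. No bond breaks in the drawing. C3-N4 drops from the triple bond drawn on the left to a double bond, and C1-C5 drops to a single bond.

The product `C[N:8]1[CH2:5][C:1](C#N)(C#N)[C:3](C(F)(F)F)=[N:4]1` is a five-membered ring of two nitrogens and three carbons, and it carries no formal charge. Walk round it: N8 has its methyl group and is bonded to N4; N4 is double-bonded to C3, which keeps the trifluoromethyl group; C3 is bonded to C1, which keeps both cyano groups; C1 is bonded to C5, a methylene group of the ring; and C5 is bonded back to N8.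

At the saddle point the reacting atoms form a ring of five atoms. The calculation followed the path from there down to both ends, and C3-C1 and N8-C5 are the bonds to watch along it.

How far a bond has come means the share that it has made of its change in Wiberg bond order between the path's two ends; energies are electronic, at B3LYP-D3(BJ)/def2-SVP, in the gas phase, counted from the complex of the two partners. 5.1 kcal/mol is the barrier, -53.2 kcal/mol the reaction energy. The saddle point in numbers: C3-C1 2.46 Å (bond order 0.18) and N8-C5 2.16 Å (bond order 0.32). There the two forming bonds have come 24% of their way on the mean; in its class, 273 steps computed alike, the median is 23% and eight of ten lie between 19% and 26%: this step lies inside that span. Cut in two at their median reaction energy, -56.0 kcal/mol, these steps part so: the more downhill half has its saddle points at a median of 22%, the other half at 25%: in this class the bonds have come less far at the saddle points of the more downhill steps; this step is of the less downhill half. Three classes computed alike, in the order of their median reaction energies, each with that median and with the median of how far the bonds have come at its saddle points: this step's class, 273 steps: -56.0 kcal/mol, 23%; a 1,3-dipolar cycloaddition of an azimine to an alkene, 45 steps: -26.9 kcal/mol, 39%; an ester pyrolysis (syn elimination of an acid from a carboxylic or carbonic ester), 54 steps: +9.6 kcal/mol, 53%. Eight of ten or more of the steps of this step's class keep within 4 points of its median; allow for as much on a next step of the class; less far the more downhill that next step is.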